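Both sides of this step carry the same bonds, and the same atoms sit at the ends of each one. You asked what moves in this amide, and that constancy is where the answer starts. Here is the molecule: `C[CH2:5][N:6]([c:3]1cc(-c2cc(-c3cccnc3)cs2)cn[cH:1]1)[C:4]([CH:7]1C[CH2:2]1)=[O:8]`. Read it outward from N6, which holds three neighbours: the carbonyl carbon C4, the ethyl group through C5, and a pyridine ring through C3. That pyridine ring carries a thiophene ring, which in turn carries a second pyridine ring. C4 holds O8 and a cyclopropyl group through C7. The moving part is C4-N6. The motion is a turn around the carbon-nitrogen bond in an N-aryl amide. On one end of it stand O8 and the cyclopropyl group; on the other, the ethyl group and the pyridine ring. In the starting form C3 stands on the side of O8, and in the final form C5 does. A neural network potential named OrbMol v2 yielded both geometries and energies.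

A forecaster looked at the drawing alone. The forecaster reasoned that C4-N6 was a partial double bond, since the lone pair on N6 fed the carbonyl and turning broke that overlap. Three things seemed to weaken this resonance: the electron-poor pyridine ring drew on the same lone pair, the cyclopropyl group donated into the carbonyl in competition with nitrogen, and crowding punished the planar forms more than the twisted saddle, so the barrier was put well under that of a simple dialkyl amide. The starting form looked like the poorer arrangement for a tertiary anilide, with the twisted ring's pi cloud facing the oxygen lone pairs, so moving the ethyl group to the oxygen side promised a lower end, though only a modest gain, as the electron-poor ring softened that repulsion and the cyclopropyl group pressed against the ring. The barrier from the start was then judged smaller than the one from the end. At the saddle, the forecaster pictured nitrogen pyramidalising and losing conjugation, with the axis stretching almost to a single bond from a carbonyl carbon to an amine nitrogen.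

Here is what the calculation found, energies first. The measure is gas-phase electronic energy, from the first minimum. From the starting form the path crosses a barrier of 10.0 kcal/mol. The path was traced from one initial conformer. The guess for the barrier, 13.0 kcal/mol, turned out 3.0 kcal/mol too high. The second minimum sits 2.7 kcal/mol below the first, which leaves a barrier of 12.7 kcal/mol for the way back. The guess for the end minus the start, -1.8 kcal/mol, lay 0.9 kcal/mol too high.

Then the shape, atom by atom. The torsion O8-C4-N6-C5 reads 76° at the top of the barrier, against about 170° in the starting form and about 0° in the final form, and the dihedral angle O8-C4-N6-C3 reads -70° at the top of the barrier, against about 0° in the starting form and about 175° in the final form. At the top of the barrier both groups on N6 lean toward O8, one on each face of the carbonyl plane. Now watch the axis itself. C4-N6 stands at 1.45 Å at the top of the barrier, against 1.38 Å in the starting form and 1.37 Å in the final form. For the axis at the transition state the forecast came to 1.44 Å, 0.01 Å too short. The total of the bond angles around N6 reads about 350° at the top of the barrier, against 360° in the starting form and 360° in the final form. Look past the axis as well. The group joined through C4-C7 turns as well: at the top of the barrier the dihedral angle N6-C4-C7-C2 comes to 28°; it is about -155° in the starting form and about -150° in the final form. A turn about N6-C3 comes with the motion: the twist about N6-C3 (zero when flat) is about 40° in the starting form, about 20° at the top of the barrier and about 70° in the final form. The potential approximates ωB97M-V with def2-TZVPD. The path above is one route across C4-N6. Just one of the two paths over the top was followed.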